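`O=C(C(F)(F)F)/[CH:1]=[S+:3]/[O-:9].FC(F)C[C:2]#[CH:8]`

Two bonds have to be made here, C1-C8 and O9-C2, and the reaction as drawn shows where they go: `O=C(C(F)(F)F)/[CH:1]=[S+:3]/[O-:9].FC(F)C[C:2]#[CH:8]>>O=C(C(F)(F)F)[C@H:1]1[S:3][O:9][C:2](CC(F)F)=[CH:8]1`. As drawn, from left to right, this step is a 1,3-dipolar cycloaddition of a sulfine (a thiocarbonyl oxide) to an alkyne. This sulfine has two forms, and this step starts from the one with the larger group on carbon across from the oxygen; its barrier and reaction energy count from that form alone.

Start with the sulfine. C1 carries one hydrogen and a carbonyl group, and that carbonyl group bears a trifluoromethyl group. C1 is double-bonded to S3, S3 has a formal plus charge, and O9 is attached to S3 with a formal minus charge. The chain C1, S3, O9 is therefore the part that reacts. The alkyne is a terminal one: C8 carries a hydrogen, while C2 carries a methylene group that leads on to a carbon with two fluorines.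

C1-C8 ties the carbon of the sulfine to the hydrogen-bearing end of the alkyne, and O9-C2 ties the oxygen to the substituted end. Close both and C1, S3, O9, C2 and C8 make a ring of five atoms, with S3 and O9 neighbours in it. In the drawing, C1-S3 drops to a single bond, C8-C2 goes from a triple bond to the double bond of the ring, and the formal charges on S3 and O9 are gone. C1 ends up with four different neighbours: hydrogen, S3, C8 and the carbonyl carbon.

What the drawing leaves open is the height of the barrier and the place of the transition state. From here on, energies are given in electronic energy at B3LYP-D3(BJ)/def2-SVP in the gas phase and a barrier is counted from the complex of the two partners, unless something else is named. For how far a bond has changed, bond orders are Wiberg bond orders in the IAO basis.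

Look at C1 and C8, and at O9 and C2: once 2% of the stretch of the path in which the bonds change lies behind, the electronic energy at B3LYP-D3(BJ)/def2-SVP in the gas phase has come to 8.1 kcal/mol above the complex of the two partners; C1-C8 measures 2.58 Å (bond order 0.07), O9-C2 measures 2.58 Å (0.05).

How high is the climb? It comes out as a 17.2 kcal/mol barrier at B3LYP-D3(BJ)/def2-SVP in the gas phase, in electronic energy, above the complex of the two partners, with a 25.4 kcal/mol barrier at ωB97M-V/def2-TZVP//B3LYP-D3(BJ)/def2-SVP in the gas phase, in electronic energy, above the complex of the two partners beside it.

Where does the transition state lie? The transition state comes at 37% of the stretch of the path in which the bonds change.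

How far have the two forming bonds come there, by bond order? The two forming bonds have made 32% of their change in bond order at the transition state, on average: by that measure (under 40% early, over 60% late) it is early; where it lies on the way, in per cent of the stretch, is another measure. Along the path the bonds change in one stage. The transition state is s-cis: the oxygen of the non-reacting carbonyl group on C1 stands on the same side of its bond to C1 as the double bond C1-S3.

On the other side of the transition state, the eye goes back to C1-C8 and O9-C2: once 49% of the stretch of the path in which the bonds change lies behind, the electronic energy at B3LYP-D3(BJ)/def2-SVP in the gas phase has come to 14.6 kcal/mol above the complex of the two partners; C1-C8 measures 1.99 Å (bond order 0.57), O9-C2 measures 2.10 Å (0.43).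

From the point at 49% of that stretch the energy has 70.3 kcal/mol yet to fall to the minimum at the product end of the path. The calculation gives a reaction energy of -55.7 kcal/mol at B3LYP-D3(BJ)/def2-SVP in the gas phase, in electronic energy, between the minima at the two ends of the path. A basis as small as def2-SVP describes oxidised sulfur poorly. This step's reaction energy is better taken from ωB97M-V/def2-TZVP, which on the same geometries gives -48.6 kcal/mol.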